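`[Cl:6][C:3][Cl:8].CCOC(=O)[C:2]#[CH:4]`

Bonds that have to change, by label: C3-C4, C3-C2 and C4-C2, in the reaction as drawn, `[Cl:6][C:3][Cl:8].CCOC(=O)[C:2]#[CH:4]>>CCOC(=O)[C:2]1=[CH:4][C@@:3]1([Cl:6])[Cl:8]`. The step drawn here, read from left to right, is an addition of a singlet carbene to an alkyne (a cyclopropene forms). Note to self, start with the two molecules. `[Cl:6][C:3][Cl:8]` is dichlorocarbene: C3 holds Cl6 and Cl8 and nothing else, so that carbon has two bonds and no hydrogen. `[CH:4]#[C:2]C(=O)OCC` is ethyl propiolate, a terminal alkyne, with C2 and C4 as its two alkyne carbons, joined by a triple bond. Label check: C2 is the ester end of the alkyne, C4 the hydrogen end. C4 bears one hydrogen. C2 bears the ester group through its carbonyl carbon, and the ethyl group sits on the single-bonded oxygen of that ester. None of the ester atoms carries a label in the reaction, and no bond of that group is among those that change.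

Now the changes. C3-C4 forms, and C3-C2 forms in the same step: two new carbon-carbon bonds, each running from C3 to one alkyne carbon. C4-C2 is a triple bond on the left of the arrow and a double bond on the right. Cl6 and Cl8 stay on C3, and those two carbon-chlorine bonds are drawn single on both sides. Nothing is drawn as broken: no atom leaves, and every atom of the two reactants is there in the product. New in `CCOC(=O)[C:2]1=[CH:4][C:3]1([Cl:6])[Cl:8]` is a three-membered ring of C2, C3 and C4, with the ring double bond between C2 and C4. C3 now has four bonds, and its two chlorines make it the ring's saturated corner.

Geometries from B3LYP-D3(BJ)/def2-SVP; on them electronic energies in the gas phase, barriers from the complex of the two partners. Counted from the separated molecules this step's barrier at B3LYP-D3(BJ)/def2-SVP is negative, -3.8 kcal/mol: the two first bind to a complex 6.3 kcal/mol below them, and the saddle point still lies below where they started; so the barriers here count from that complex. Keep basis-set superposition in mind: with a double-zeta basis, partners that sit close use each other's basis functions, so the complex and the saddle point both come out a few kcal/mol too low relative to the separated molecules. This step's barrier is 2.5 kcal/mol at B3LYP-D3(BJ)/def2-SVP and 5.6 kcal/mol at ωB97M-V/def2-TZVP: it moves by +3.1 kcal/mol. Over 111 steps of the class, computed alike, that change has a median of +3.5 kcal/mol; its middle eight tenths run from +2.4 kcal/mol to +5.5 kcal/mol: this step lies inside that span. For a next step of this class computed alike: add the class's median to the barrier at B3LYP-D3(BJ)/def2-SVP and allow for 2.0 kcal/mol: in eight of ten or more of these steps the sum lay that near the barrier at ωB97M-V/def2-TZVP. For this step the sum is 6.0 kcal/mol and the barrier at ωB97M-V/def2-TZVP 5.6 kcal/mol: 0.4 kcal/mol apart, within the allowance; taken as it is, the barrier at B3LYP-D3(BJ)/def2-SVP misses that at ωB97M-V/def2-TZVP by 3.1 kcal/mol; this step is itself among the 111 steps counted.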